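On the left of `C1COC([C:5]2=[CH:3][CH2:8]C[CH2:7]2)O1>>C1COC([C:5]2=[CH:7]C[CH:8]=[CH:3]2)O1.[H][H]` stands a five-membered carbon ring with one double bond, which joins C5 and C3. C5 carries the ring's one substituent, a cyclic acetal: a dioxolane ring bound through the carbon that stands between its two oxygen atoms. C3 carries a single hydrogen. Each end of the double bond has a ring methylene beside it: C7 next to C5, and C8 next to C3. A third methylene, unlabelled, links C7 to C8.

Which hydrogens leave? H7 comes from C7 and H8 from C8, and the two depart as one molecule, `[H][H]`. So H7-H8 forms, and H7-C7 and C8-H8 break. The two carbons that give up hydrogen are linked in two ways round the ring: through the unlabelled methylene, and through C5 and C3. They are different ends: C7 is bonded to the carbon that bears the acetal, and C8 is bonded to C3, which bears hydrogen.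

What becomes of the ring? C7-C5 rises to a double bond and C3-C8 rises to a double bond, while C5-C3 drops to a single bond. The product is `[CH:8]1=[CH:3][C:5](C2OCCO2)=[CH:7]C1`, with two double bonds joined through C5-C3 and the acetal still on C5. The ring stays five-membered, since no carbon-carbon bond forms or breaks as drawn. No bond of the acetal ring changes, and the unlabelled methylene keeps both its hydrogens.

What does this step cost?

No structure was relaxed in a solvent: each number there rests on single points at the gas-phase geometries and is set against the gas phase; energies are electronic, at B3LYP-D3(BJ)/def2-SVP, the barrier counted from the minimum at the reactant end of the path; 0.5 kcal/mol or less counts as about the same. The calculation gives this step a barrier of 61.4 kcal/mol in the gas phase.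

With the conductor-like model, acetonitrile lowers the barrier by 0.6 kcal/mol; toluene lowers it by 0.3 kcal/mol: the second counts as about the same as in the gas phase. With SMD, acetonitrile lowers the barrier by 0.3 kcal/mol; toluene raises it by 0.1 kcal/mol: both count as about the same as in the gas phase. Which of the two continuum models is used, the conductor-like one or SMD, moves the barrier by no more than 0.5 kcal/mol for either solvent.

The charges are IAO charges. The named atoms are the ring carbons C7, C3, C5 and C8 and the hydrogens H7 and H8: H7-C7 and C8-H8 break, H7-H8 forms, C7-C5 and C3-C8 rise to double bonds, and C5-C3 drops to a single bond. The named atoms bear 0.36 e less charge, whatever its sign, at the transition state than at the reactant end of the path. Take 100 steps computed alike whose named atoms bear over 0.10 e less charge, signs aside, at the transition state: acetonitrile in the conductor-like model lowers the barrier in 31 of them, leaves it about the same in 36 and raises it in 33; this step is among the 31 with the lower barrier; in SMD acetonitrile leaves this step's barrier about the same.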